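The bonds to be made and broken are read off the reaction as drawn, `COC(=O)[c:8]1[n:10][n:4][cH:1][n:3][n:11]1.CC[C:9]#[CH:2]>>CC[C:9]1=[CH:2][C@@H:1]2[N:4]=[N:10][C@@:8]1(C(=O)OC)[N:11]=[N:3]2`. As drawn, from left to right, this step is a Diels-Alder reaction of an azine with an alkyne. Two new bonds stand on the product side, C8-C9 and C1-C2, and the drawing shows no link between two atoms that is gone. The azine `COC(=O)[c:8]1[n:10][n:4][cH:1][n:3][n:11]1` is a six-membered ring of four nitrogen atoms and two carbon atoms, and it carries a methyl ester group. That ester group stands on C8, while C1, the ring carbon opposite, bears a hydrogen. The alkyne `[CH:2]#[C:9]CC` is terminal: C9 bears an ethyl group and C2 bears a hydrogen. C8-C9 therefore joins the ester-bearing ring carbon to the ethyl-bearing alkyne carbon, and C1-C2 joins the two carbons that bear hydrogen. The product `CC[C:9]1=[CH:2][C@H:1]2[N:3]=[N:11][C@:8]1(C(=O)OC)[N:10]=[N:4]2` is a single bicyclic molecule with C1 and C8 as its bridgeheads, linked by three bridges of two atoms each: C2 and C9, N4 and N10, N3 and N11. C9-C2 drops from a triple to a double bond. N11-N3 and N10-N4 each rise to a double bond. C8-N11, C8-N10, N3-C1 and N4-C1 each drop to a single bond. C1 and C8 are drawn as stereocentres. In this class two molecules become one; geometries, harmonic frequencies and energies are all computed at B3LYP-D3(BJ)/def2-SVP in the gas phase; a reaction energy here is the product side's energy less the reactant side's, taken between the separate, relaxed molecules of the two sides; 298.15 K, every species an ideal gas at 1 atm; the entropy term means minus the temperature times the entropy of the product side less that of the reactant side, so lost entropy shows as a plus. The electronic reaction energy of this step, -42.9 kcal/mol, becomes -25.0 kcal/mol in free energy: the correction amounts to +17.9 kcal/mol. The entropy term alone comes to +15.7 kcal/mol: the product is one molecule where two moved and turned freely, and that motion is now vibration; the remaining +2.2 kcal/mol of the correction comes from zero-point energy and thermal enthalpy. Class aside, over 30,148 computed steps in which two molecules become one, none larger than 28 non-hydrogen atoms, the corrections have their median at +18.1 kcal/mol; +16.0 kcal/mol to +19.8 kcal/mol holds four in five; a step of an unknown class can go by the rule by the count of molecules: add 18.1 kcal/mol to its electronic reaction energy, with a margin of 2.1 kcal/mol. That count is mostly of cycloadditions, though, and a whole class of any kind can lie outside its margin, often at about 15 kcal/mol. In this one class 182 steps are counted: median correction +17.7 kcal/mol, four fifths of them between +15.7 kcal/mol and +19.3 kcal/mol; this step's own correction lies inside that range. The class's rule gives a further step's reaction energy in free energy as its electronic reaction energy plus 17.7 kcal/mol, and its margin is 2.0 kcal/mol, which is that range's greatest distance from the median and holds at least four in five of the counted corrections; what the margin covers is the correction's spread, not the error of a reaction energy. On this step, by the count of molecules alone, -42.9 kcal/mol plus 18.1 kcal/mol gives -24.8 kcal/mol, which lies 0.2 kcal/mol from the computed -25.0 kcal/mol: inside the count's margin of 2.1 kcal/mol. The class's rule, worked likewise: -42.9 kcal/mol plus 17.7 kcal/mol gives -25.2 kcal/mol, and that lies 0.2 kcal/mol from the computed -25.0 kcal/mol, inside the class's margin of 2.0 kcal/mol; the two estimates are equally close.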